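How far along its path does the saddle point of this step lie, and does the step go with others of its kind?

Start with the groups at the reacting atoms, as the drawing carries them: `C/[N:9]=[N+:6](\C)[N-:7]c1c(F)c(F)c(F)c(F)c1F.Cl[C:4]#[CH:5]>>C[N:9]1[N:6](C)[N:7](c2c(F)c(F)c(F)c(F)c2F)[CH:5]=[C:4]1Cl`. As drawn, from left to right, this step is a 1,3-dipolar cycloaddition of an azimine to an alkyne.

Take the azimine atom by atom. Its reacting part is a row of three nitrogens, N9, N6 and N7. N9, at one end of the row, carries a methyl group and is joined to N6 by a double bond. N6, in the middle, carries another methyl group and the formal positive charge. N7, at the other end, carries the formal negative charge and the pentafluorophenyl group. The aryl carbon bonded to N7 bears no fluorine, and the two aryl carbons next to it each bear one. Every other carbon of that aryl group also bears a fluorine, and no fluorine stands on a reacting atom. All three nitrogens therefore carry a group: a methyl group on N9, a methyl group on N6 and the aryl group on N7.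

The other molecule is an alkyne of two carbons, C4 and C5, joined by a triple bond. C4 carries the chlorine. C5 carries a hydrogen.

Now compare the two sides of the drawing to see what has to change. Two new bonds form: N9-C4 and N7-C5. The methyl-bearing end of the row thus meets the chlorine-bearing carbon, and the aryl-bearing end meets the hydrogen-bearing carbon. N9-N6 drops to a single bond. C4-C5 goes from a triple bond to a double bond. In the product the three nitrogens still stand in a row, each with three single bonds and no formal charge, and C4 and C5 link the two ends of that row. The chlorine stays on C4, now next to N9, and the hydrogen stays on C5, now next to N7. At the saddle point the reacting atoms N9, N6, N7, C5 and C4 form a ring of five atoms. A path was followed from that saddle point down to both ends.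

A bond's progress is the share made of its change in Wiberg bond order from end to end of the path; the energies, electronic, in the gas phase, at B3LYP-D3(BJ)/def2-SVP, count from the complex of the two partners. This step's barrier is 17.7 kcal/mol and its reaction energy -50.1 kcal/mol. At the saddle point N9-C4 measures 2.07 Å (bond order 0.37) and N7-C5 measures 2.27 Å (bond order 0.29). There the two forming bonds have come 31% of their way on the mean; in its class, 158 steps computed alike, the median is 30% and eight of ten lie between 28% and 32%: this step lies at the upper edge of that span, within a point of its end. These steps split at their median reaction energy, -51.5 kcal/mol: the more downhill half has its saddle points at a median of 29%, the other half at 30%: within a point of each other: in this class the two halves do not part; this step is of the less downhill half. Over 87 classes computed alike the classes' saddle points lie at a median of 27% in the most downhill third of the classes, by their median reaction energies (-107.9 kcal/mol to -31.5 kcal/mol), of 39% in the middle third and of 51% in the third at the uphill end (-9.5 kcal/mol to +39.7 kcal/mol); this step's class, at -51.5 kcal/mol, stands in the first third; for related steps textbooks know this direction, the more downhill the earlier the saddle point, as the Hammond postulate. A next step of this step's class has 2 points to allow for around the class's median: eight of ten or more of its steps keep within that.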